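`Clc1ccc([C:6]2=[CH:5][CH2:1][CH2:3]2)cc1`

An aryl group sits on C6, and it is the only group other than hydrogen on the four reacting carbons. C5 bears one hydrogen, while C1 and C3 are methylene carbons. The ring as drawn has four carbons and one double bond. C1-C3 breaks, C1-C5 rises to a double bond, C6-C3 rises to a double bond and C5-C6 drops to a single bond. For the 4-chlorophenyl member, the step is drawn as `Clc1ccc([C:6]2=[CH:5][CH2:1][CH2:3]2)cc1>>Clc1ccc([C:6]([CH:5]=[CH2:1])=[CH2:3])cc1`.

What differs from member to member? Only the aryl group on C6, which lies outside the four reacting carbons. Eight members carry one group on the ring carbon opposite the bond to C6. That group is a halogen in 4-chlorophenyl, 4-bromophenyl and 4-fluorophenyl. It is bound through oxygen in 4-hydroxyphenyl and 4-methoxyphenyl, through nitrogen in 4-(dimethylamino)phenyl, and through carbon in 4-acetylphenyl and 4-cyanophenyl. The 3,5-difluorophenyl member, `Fc1cc(F)cc([C:6]2=[CH:5][CH2:1][CH2:3]2)c1`, has two fluorines at the meta positions. The pentafluorophenyl member, `Fc1c(F)c(F)c([C:6]2=[CH:5][CH2:1][CH2:3]2)c(F)c1F`, has fluorine on all five free ring carbons, two of them next to the carbon bonded to C6.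

What might these groups do to the barrier? The forecaster reasoned that the ring on C6 would conjugate with a more extended array at the transition state than in the reactant. It reasoned that groups able to accept or donate density would lower the barrier, and that groups acting by induction would do little or raise it slightly. The forecaster expected that the cyano and acetyl groups would give the lowest barriers, with the dimethylamino and methoxy groups next. Bromine and chlorine should come in the middle, with weak donation offset by induction. The pentafluorophenyl ring was thought to come next, its ortho fluorines twisting it partly out of conjugation. The hydroxy group should follow as a weaker donor than methoxy, and fluorine would come after it. The two meta fluorines should give the highest barrier, with induction alone at work.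

How high are the barriers? In what follows, barriers are counted from the reactant at its lowest located minimum; unless something else is named they are given in electronic energy, in the gas phase, at ωB97M-V/def2-TZVP//B3LYP-D3(BJ)/def2-SVP.

The blind forecast that the barriers would rise in the order the 4-cyanophenyl member, the 4-acetylphenyl member, the 4-(dimethylamino)phenyl member, the 4-methoxyphenyl member, the 4-bromophenyl member, the 4-chlorophenyl member, the pentafluorophenyl member, the 4-hydroxyphenyl member, the 4-fluorophenyl member and the 3,5-difluorophenyl member does not hold: in rising order of the barrier in electronic energy above the reactant at its lowest located minimum at ωB97M-V/def2-TZVP//B3LYP-D3(BJ)/def2-SVP in the gas phase: the 4-fluorophenyl member, 37.0 kcal/mol, and the 4-(dimethylamino)phenyl member, 37.1 kcal/mol, and the 4-bromophenyl member, 37.1 kcal/mol, and the 4-chlorophenyl member, 37.1 kcal/mol, and the 4-cyanophenyl member, 37.1 kcal/mol, and the 4-hydroxyphenyl member, 37.1 kcal/mol, and the 4-methoxyphenyl member, 37.1 kcal/mol, and the 3,5-difluorophenyl member, 37.2 kcal/mol, and the 4-acetylphenyl member, 37.2 kcal/mol, about the same; the pentafluorophenyl member, 38.7 kcal/mol. The series spans a range of 1.7 kcal/mol between the lowest and the highest value of the barrier in electronic energy above the reactant at its lowest located minimum at ωB97M-V/def2-TZVP//B3LYP-D3(BJ)/def2-SVP in the gas phase in the series.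

Now the reaction energies. In rising order of the reaction energy in electronic energy between the separate, relaxed molecules of the two sides at ωB97M-V/def2-TZVP//B3LYP-D3(BJ)/def2-SVP in the gas phase: the 4-bromophenyl member, -4.9 kcal/mol, and the 4-fluorophenyl member, -4.9 kcal/mol, and the 4-(dimethylamino)phenyl member, -4.8 kcal/mol, and the 4-chlorophenyl member, -4.8 kcal/mol, and the 4-hydroxyphenyl member, -4.8 kcal/mol, and the 4-methoxyphenyl member, -4.8 kcal/mol, and the 3,5-difluorophenyl member, -4.7 kcal/mol, and the 4-acetylphenyl member, -4.7 kcal/mol, and the 4-cyanophenyl member, -4.7 kcal/mol, and the pentafluorophenyl member, -4.0 kcal/mol, about the same.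

Where does the saddle point stand between the two sides? The bond orders are of Wiberg's kind, in the IAO basis and the charges are IAO charges, at B3LYP-D3(BJ)/def2-SVP. The transition state is central in all ten members.

What charges do the two methylene carbons carry there? The calculation has C1 with a charge of -0.25 e at the transition state of the 4-(dimethylamino)phenyl member and C3 with a charge of -0.27 e. Beside these stand C1 with a charge of -0.24 e at the transition state of the 4-cyanophenyl member and C3 with a charge of -0.26 e. Then come C1 with a charge of -0.25 e at the transition state of the pentafluorophenyl member and C3 with a charge of -0.24 e.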